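Begin with the reactant, `CS[C:8](=[S:4])[O:5][C:7]1(C)CC[CH2:2]1`. Its carbocycle has four ring atoms. C7 carries a methyl group and the oxygen O5. O5 is bonded to C8, which bears the thiocarbonyl sulfur S4 and a methylthio group. C2, a ring methylene next to C7, holds H2.

What happens to these atoms? The step as drawn is `CS[C:8](=[S:4])[O:5][C:7]1(C)CC[CH2:2]1>>CS[C:8]([SH:4])=[O:5].C[C:7]1=[CH:2]CC1`. The H2-S4 bond forms, while the H2-C2 and C7-O5 bonds break. C2-C7 rises to a double bond, O5-C8 rises to a double bond, and C8-S4 drops to a single bond. At the transition state the reacting atoms form a ring of six atoms. The step drawn here, read from left to right, is a Chugaev elimination.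

What should the structures promise? A tertiary C7 should weaken the carbon-oxygen bond that breaks, and the more substituted double bond should help too. The forecaster reasoned that a double bond inside a four-membered ring would give part of that advantage back. The forecaster assumed that turning the thiocarbonyl into a much stronger carbonyl would drive the step. It concluded that the four-membered ring would offset only part of that gain, so the products should lie below the reactant.

How high is the saddle point? Unless something else is named, barriers are counted from the reactant at its lowest located minimum and given in electronic energy, in the gas phase, at ωB97M-V/def2-TZVP//B3LYP-D3(BJ)/def2-SVP. The calculation finds a barrier of 39.4 kcal/mol above the reactant at its lowest located minimum, in electronic energy at ωB97M-V/def2-TZVP//B3LYP-D3(BJ)/def2-SVP in the gas phase. The blind forecast of 33.0 kcal/mol for the barrier in electronic energy above the reactant at its lowest located minimum at ωB97M-V/def2-TZVP//B3LYP-D3(BJ)/def2-SVP in the gas phase was 6.4 kcal/mol too low.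

Where does the count begin? The minimum at the reactant end of the path is a starting point of its own, and from there the climb comes to a barrier of 38.1 kcal/mol above the minimum at the reactant end of the path, in electronic energy at ωB97M-V/def2-TZVP//B3LYP-D3(BJ)/def2-SVP in the gas phase.

What do other methods make of the same structures? With the saddle point and the minima on both sides kept as optimised at B3LYP-D3(BJ)/def2-SVP, the barrier in electronic energy above the reactant at its lowest located minimum in the gas phase comes to 32.7 kcal/mol at B3LYP-D3(BJ)/def2-SVP, 32.9 kcal/mol at B3LYP/6-31G(d), 36.0 kcal/mol at ωB97X-D/6-311+G(d,p), 38.9 kcal/mol at ωB97X-D/def2-SVP and 39.4 kcal/mol at ωB97M-V/def2-TZVP. Each can be set against the level on which the geometries were optimised. From B3LYP-D3(BJ)/def2-SVP to B3LYP/6-31G(d)//B3LYP-D3(BJ)/def2-SVP the barrier, counted from the reactant at its lowest located minimum, moves by 0.2 kcal/mol: the two values count as about the same; both barriers are in electronic energy in the gas phase. Next, from B3LYP-D3(BJ)/def2-SVP to ωB97X-D/6-311+G(d,p)//B3LYP-D3(BJ)/def2-SVP the barrier, counted from the reactant at its lowest located minimum, rises by 3.3 kcal/mol; both barriers are in electronic energy in the gas phase. Then, from B3LYP-D3(BJ)/def2-SVP to ωB97X-D/def2-SVP//B3LYP-D3(BJ)/def2-SVP the barrier, counted from the reactant at its lowest located minimum, rises by 6.2 kcal/mol; both barriers are in electronic energy in the gas phase.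

Where does the step lead? The path ends with a 13.2 kcal/mol reaction energy between the minima at the two ends of the path, in electronic energy at ωB97M-V/def2-TZVP//B3LYP-D3(BJ)/def2-SVP in the gas phase. A second level gives a 12.3 kcal/mol reaction energy between the minima at the two ends of the path, in electronic energy at B3LYP-D3(BJ)/def2-SVP in the gas phase. The products, once apart, give a 17.2 kcal/mol reaction energy between the separate, relaxed molecules of the two sides, in electronic energy at ωB97M-V/def2-TZVP//B3LYP-D3(BJ)/def2-SVP in the gas phase. The blind forecast of -4.0 kcal/mol for the reaction energy in electronic energy between the separate, relaxed molecules of the two sides at ωB97M-V/def2-TZVP//B3LYP-D3(BJ)/def2-SVP in the gas phase was 21.2 kcal/mol too low.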